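Notes to self on which bonds have to be made and broken in `O=C1N(C2CC2)C(=O)[CH:4]=[CH:5]1.C[C:7](=[O:3])[O:9][OH:1]>>O=C1N(C2CC2)C(=O)[C@H:4]2[C@@H:5]1[O:1]2.C[C:7]([OH:3])=[O:9]`. Three bonds form: C5-O1, C4-O1 and H1-O3. Two break: O1-H1 and O1-O9. On the left O1 carries H1 and is joined to O9; on the right O1 has lost both partners and bridges C4 and C5, so a three-membered ring is fused to the five-membered ring with the cyclopropyl group on its nitrogen. H1 ends up on O3. C5-C4 drops to a single bond, C7-O3 drops to a single bond and O9-C7 rises to a double bond, which leaves `CC(=O)O` beside `O=C1[C@H]2O[C@H]2C(=O)N1C1CC1`. As drawn, from left to right, this step is an epoxidation of an alkene by a peracid (the Prilezhaev reaction).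

The saddle point and the minima on both sides were optimised at B3LYP-D3(BJ)/def2-SVP. Every other level in these notes is a single point on those structures. How high is the barrier of this one saddle point at each level? How far apart do the levels put it? And what separates the two sides of the step at each level?

Unless the sentence names something else, read every energy as electronic energy at B3LYP-D3(BJ)/def2-SVP in the gas phase and every barrier as measured from the separated molecules.

What does a change of basis set alone do to the barrier? From B3LYP-D3(BJ)/def2-SVP to B3LYP-D3(BJ)/6-31G(d)//B3LYP-D3(BJ)/def2-SVP the barrier, counted from the separated molecules, moves by 0.6 kcal/mol: the two values count as about the same; both barriers are in electronic energy in the gas phase. What does a change of functional alone do, with the basis set kept? From B3LYP-D3(BJ)/def2-SVP to PBE0-D3(BJ)/def2-SVP//B3LYP-D3(BJ)/def2-SVP the barrier, counted from the separated molecules, rises by 3.7 kcal/mol; both barriers are in electronic energy in the gas phase. And the last level, which differs in both functional and basis set? From B3LYP-D3(BJ)/def2-SVP to ωB97X-D/def2-TZVP//B3LYP-D3(BJ)/def2-SVP the barrier, counted from the separated molecules, rises by 14.2 kcal/mol; both barriers are in electronic energy in the gas phase.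

Now the barriers themselves, in the same order of levels. For reference, the step from `O=C1C=CC(=O)N1C1CC1` and `CC(=O)OO` has a barrier of 15.9 kcal/mol in electronic energy above the separated molecules at B3LYP-D3(BJ)/def2-SVP in the gas phase. With the basis set changed, the step has a barrier of 15.3 kcal/mol in electronic energy above the separated molecules at B3LYP-D3(BJ)/6-31G(d)//B3LYP-D3(BJ)/def2-SVP in the gas phase. The change of functional gives it a barrier of 19.6 kcal/mol in electronic energy above the separated molecules at PBE0-D3(BJ)/def2-SVP//B3LYP-D3(BJ)/def2-SVP in the gas phase. The last level assigns it a barrier of 30.1 kcal/mol in electronic energy above the separated molecules at ωB97X-D/def2-TZVP//B3LYP-D3(BJ)/def2-SVP in the gas phase.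

Now the energy between the two sides of the step, again in that order. For reference, the step has a reaction energy of -40.7 kcal/mol in electronic energy between the separate, relaxed molecules of the two sides at B3LYP-D3(BJ)/def2-SVP in the gas phase. With the basis set changed, it has a reaction energy of -39.2 kcal/mol in electronic energy between the separate, relaxed molecules of the two sides at B3LYP-D3(BJ)/6-31G(d)//B3LYP-D3(BJ)/def2-SVP in the gas phase. The change of functional gives it a reaction energy of -46.0 kcal/mol in electronic energy between the separate, relaxed molecules of the two sides at PBE0-D3(BJ)/def2-SVP//B3LYP-D3(BJ)/def2-SVP in the gas phase. The last level assigns it a reaction energy of -44.3 kcal/mol in electronic energy between the separate, relaxed molecules of the two sides at ωB97X-D/def2-TZVP//B3LYP-D3(BJ)/def2-SVP in the gas phase.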